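Let us put the reactant `C[C:1]1=[N:5]C[CH2:7][CH:4]=[N:9]1` on the board and read it as drawn. It is a six-membered ring. C1 carries a methyl group and sits between two nitrogens, N5 and N9. N5 is joined to an unlabelled methylene carbon, and that carbon is joined to C7, the saturated carbon that bears H7. C7 is bonded to C4, which is doubly bonded to N9. The product `C[C:1]1=[N:9][CH2:4][CH:7]2C[N:5]12` is bicyclic: a three-membered ring of N5, C7 and the methylene carbon, fused to a five-membered ring.

Which bonds have to change? C7-H7 breaks and C4-H7 forms, so the hydrogen passes from one carbon to its neighbour. C7-N5 forms, and that closes the small ring. Around C1 the double bond is redrawn: C1-N5 drops to a single bond, C1-N9 rises to a double bond, and C4-N9 drops to a single bond. The reacting atoms form a ring of six atoms at the transition state.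

What would one expect from the drawing alone? The forecaster pictured the hydrogen moving like a hydride. It reasoned that the shift would push electron density onto N9 and on through C1 to N5, and that C7 would be left as the target for N5. The hydrogen transfer should therefore come first, and the ring closure was thought to follow in a second stretch beyond the saddle point. The forecaster judged the bicyclic product to be costly, so the transition state should sit late. It thought that a hydrogen shift between neighbouring carbons without a catalyst would be expensive, and it expected a very high barrier.

Now we walk the path. Two conventions before anything else: the level is B3LYP-D3(BJ)/def2-SVP in the gas phase and the energies are given in electronic energy, unless something else is named; a barrier is counted from the minimum at the reactant end of the path. Also, the bond orders are of Wiberg's kind, in the IAO basis and the charges are IAO charges.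

We look at H7 and its two carbons, and at the gap between C7 and N5, at the start of the stretch: at 1% of the stretch of the path in which the bonds change the electronic energy at B3LYP-D3(BJ)/def2-SVP in the gas phase is 23.3 kcal/mol above the minimum at the reactant end of the path, with C4-H7 at 1.74 Å (bond order 0.06), C7-N5 at 2.38 Å (0.03), C7-H7 at 1.13 Å (0.86).

Where does the saddle point come? In the calculation, the transition state comes at 32% of the stretch of the path in which the bonds change. On its position, the blind forecast that the transition state would be late does not hold: judged by how far the bond changes have come, the transition state is central.

How high is it? The climb along this path amounts to a barrier in electronic energy above the minimum at the reactant end of the path at B3LYP-D3(BJ)/def2-SVP in the gas phase that comes to 63.2 kcal/mol. Beside it, a single-point energy on the same geometries gives a barrier in electronic energy above the minimum at the reactant end of the path at ωB97M-V/def2-TZVP//B3LYP-D3(BJ)/def2-SVP in the gas phase that comes to 64.5 kcal/mol. The blind forecast of 70.0 kcal/mol for the barrier in electronic energy above the minimum at the reactant end of the path at B3LYP-D3(BJ)/def2-SVP in the gas phase came out 6.8 kcal/mol too high.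

Next we ask about the sequence of the hydrogen's new bond and the ring closure. For the hydrogen, C4-H7 is half changed at 25% of the stretch of the path in which the bonds change, while for the closure C7-N5 is half changed at 51% of that stretch. Turning to that sequence as a whole: the blind forecast that C4-H7 would change before C7-N5 along the path holds: along the path C7-N5 lags behind C4-H7.

Does the lag split the path into separate parts? The forecast that the path would run in two stages does not hold: the path runs in one stage.

What remains is the product side, where the thing to watch is the distance from N5 to C7 and whatever is left between C7 and H7: at 73% of the stretch of the path in which the bonds change the electronic energy at B3LYP-D3(BJ)/def2-SVP in the gas phase is 46.5 kcal/mol above the minimum at the reactant end of the path, with C4-H7 at 1.11 Å (bond order 0.90), C7-N5 at 2.01 Å (0.67), C7-H7 at 2.12 Å (0.01).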